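`C[C@@H:8]1[CH:7]=[C:6](c2ccc([N+](=O)[O-])cc2)[CH2:3][C:4]1=[O:5]>>C/[CH:8]=[CH:7]\[C:6](c1ccc([N+](=O)[O-])cc1)=[CH2:3].[C-:4]#[O+:5]`

`C[C@@H:8]1[CH:7]=[C:6](C(F)(F)F)[CH2:3][C:4]1=[O:5]>>C/[CH:8]=[CH:7]\[C:6](C(F)(F)F)=[CH2:3].[C-:4]#[O+:5]`

As drawn, from left to right, either reaction is a cheletropic loss of carbon monoxide from a cyclic ketone to a diene.

One group is all that separates the two structures: C6 carries a 4-nitrophenyl ring in the 4-nitrophenyl member and a trifluoromethyl group in the trifluoromethyl member. Every other atom of the two starting ketones is drawn alike. Each ketone is a five-membered carbon ring made up of C3, C4, C8, C7 and C6. C4 is the ketone carbon, double-bonded to O5 and joined on one side to the methylene carbon C3 and on the other to C8. C8 bears a methyl group and a hydrogen, and it is a stereocentre. C7 bears a hydrogen and is double-bonded to C6. In both reactions C8-C4 breaks and C3-C4 breaks, so C4 leaves the ring with O5 attached. As drawn, C8-C7 rises to a double bond, C6-C3 rises to a double bond, C4-O5 rises to a triple bond, and C7-C6 drops to a single bond. The changed group sits on C6, an atom that keeps both of its ring neighbours. C6 is next to C3, one of the two carbons that lose a bond to C4. The products are carbon monoxide, made of C4 and O5, and an open-chain diene that runs from the methyl group on C8 through C7 and C6 to the methylene end C3, with the varied group on C6.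

Either member's barrier starts from the reactant at its lowest located minimum; the level B3LYP-D3(BJ)/def2-SVP and the gas phase hold for every barrier here; both kinds of energy are asked on one set of geometries, optimised at B3LYP-D3(BJ)/def2-SVP, with the harmonic frequencies from there; at 1.0 kcal/mol or less a gap counts as too close to call; the free energies are for 298.15 K, each molecule taken as an ideal gas at 1 atm.

In electronic energy the barrier is 57.8 kcal/mol for the 4-nitrophenyl member and 56.6 kcal/mol for the trifluoromethyl member; between the two lies a gap of 1.2 kcal/mol, the trifluoromethyl member being the lower.

In free energy, the 4-nitrophenyl member has a barrier of 54.9 kcal/mol and the trifluoromethyl member one of 52.8 kcal/mol, a gap of 2.1 kcal/mol with the trifluoromethyl member as the lower.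

Going from electronic energy to free energy, the barrier of the 4-nitrophenyl member moves by -2.9 kcal/mol, that of the trifluoromethyl member by -3.8 kcal/mol; with its sign, as the trifluoromethyl member's barrier less the 4-nitrophenyl member's, the gap reads -1.2 kcal/mol and then -2.1 kcal/mol: a move of 0.9 kcal/mol.

Over 320 counted pairs, made of 264 reactions of this class, 3.0 kcal/mol is the median size of a barrier's move and 0.3 kcal/mol that of a gap's; eight of ten gaps move by 0.8 kcal/mol or less; 131 of the pairs have a gap that is called in electronic energy: in free energy the order is kept in 111 of these, turned round in none and too close to call in 20; the count holds this pair too.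

When a further pair of the class is taken up, the gap in free energy is estimated as the gap in electronic energy, plus or minus 0.8 kcal/mol in eight cases of ten; a single barrier is another matter: its median move, 3.0 kcal/mol, is at least twice the gap's, 0.3 kcal/mol; what is counted is how the change of the kind of energy carries through a pair, not the error of the harmonic treatment.

For this pair the gap's move is 0.9 kcal/mol: beyond the 0.8 kcal/mol of eight in ten; the pair's order holds: the trifluoromethyl member has the lower barrier in electronic energy and in free energy.

How often such an estimate holds was counted on some computed cases of the class; for further cases it may hold less often.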